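Reading the drawing: `C[C:1]1=[C:8](c2ccc(C#N)cc2)[CH2:6][S:2](=O)(=O)[CH2:5]1>>C[C:1]([C:8](c1ccc(C#N)cc1)=[CH2:6])=[CH2:5].O=[S:2]=O`.

The reactant is a single molecule, and the reacting ring as drawn has five atoms: S2, C5, C1, C8, C6, in that order around. S2 carries two oxo oxygens, which makes it a sulfone sulfur, and it is tied into the ring through C5 and C6. Both of those are methylene carbons with two hydrogens each. Across from S2 lies the one ring double bond, C8-C1. C1 carries a methyl group. C8 carries a benzene ring with a cyano group para to the point of attachment. The two sides of the ring differ: C5 sits next to the methyl-bearing carbon, C6 next to the aryl-bearing carbon. No atom bears a formal charge on either side of the arrow.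

Now the two sides of the arrow. On the right stand two molecules: sulfur dioxide, with S2 still holding both oxygens, and an open-chain diene. So S2 has parted from the carbons. C6-S2 breaks. C5-S2 breaks. Those are the two bonds that break, and none forms: every carbon-carbon connection in the diene already stands in the ring. The chain C5, C1, C8, C6 stays in one piece and its bonds change order. C1-C5 rises to a double bond. C6-C8 rises to a double bond. C8-C1 drops to a single bond. Read along the chain, single, double, single becomes double, single, double. C5 and C6 end up as the two methylene ends of the diene, with the methyl group still on C1 and the aryl group still on C8.

How high is the saddle point between the ring and the two fragments?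

Each number in a solvent rests on single points at the gas-phase geometries, in electronic energy at B3LYP-D3(BJ)/def2-SVP, and is set against the gas phase; the barrier is counted from the minimum at the reactant end of the path; up to 0.5 kcal/mol counts as about the same.

The calculation puts this step at a barrier of 20.3 kcal/mol in the gas phase.

For acetonitrile, the conductor-like model raises the barrier by 2.6 kcal/mol; SMD raises it by 3.0 kcal/mol.

For toluene, the conductor-like model raises the barrier by 1.5 kcal/mol; SMD raises it by 1.7 kcal/mol.

Acetonitrile leaves the barrier 1.1 kcal/mol above where toluene leaves it, both in the conductor-like model.

The charges are IAO charges.

The labelled atoms are the ring atoms as drawn, S2, C5, C1, C8 and C6: C6-S2 and C5-S2 break, C6-C8 rises to a double bond, C1-C5 rises to a double bond, and C8-C1 drops to a single bond.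

The labelled atoms bear 0.63 e less charge, whatever its sign, at the transition state than at the reactant end of the path.

In every 100 steps computed alike whose labelled atoms bear over 0.10 e less charge, signs aside, at the transition state, acetonitrile in the conductor-like model lowers the barrier in 31, raises it in 33 and leaves it about the same in 36: this step belongs to the 33 with the higher barrier; in SMD acetonitrile raises this step's barrier. With the geometries unchanged, a better level, ωB97M-V/def2-TZVP, gives this step a gas-phase barrier of 34.7 kcal/mol.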